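Which bonds have to be made and broken in `C[SiH:6](C)[O:4]/[CH:2]=[CH:7]\[C:9](C1OCCO1)=[O:8]>>C[SiH:6](C)[O:8]/[C:9](C1OCCO1)=[CH:7]\[CH:2]=[O:4]`, and how high is the barrier to that change?

The bond O8-Si6 has to be made and the bond O4-Si6 has to be broken. The step drawn here, read from left to right, is a 1,5-shift of a silyl group between the two oxygens of a silyl enol ether of a 1,3-dicarbonyl compound.

Start with the reactant, `C[SiH:6](C)[O:4]/[CH:2]=[CH:7]\[C:9](=[O:8])C1OCCO1`, and walk along its chain of atoms. Si6 carries two methyl groups and one hydrogen, and its fourth bond goes to O4. O4 is bonded to C2, a vinylic carbon with one hydrogen. C2 is joined by a double bond to C7, which also bears one hydrogen, and C7 is joined by a single bond to C9. C9 is a ketone carbon: it holds O8 in a double bond, and its third neighbour is a dioxolane ring, attached through the ring carbon that stands between the two ring oxygens. That ring has five atoms: two oxygens, the carbon between them and two methylene carbons. It is drawn unchanged on both sides of the reaction. Across the double bond, O4 and C9 stand cis as drawn. The chain O4, C2, C7, C9, O8 links the two oxygens through three carbons.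

Along that chain, C2-O4 rises to a double bond, C7-C2 drops to a single bond, C9-C7 rises to a double bond, and O8-C9 drops to a single bond. The product, `C[SiH:6](C)[O:8]/[C:9](=[CH:7]\[CH:2]=[O:4])C1OCCO1`, has the dimethylsilyl group on O8 and a carbon-carbon double bond between C9 and C7, with O8 and C2 cis across it. C9 keeps the dioxolane ring, and C2 is now an aldehyde carbon bearing O4 and its hydrogen.

On geometries from B3LYP-D3(BJ)/def2-SVP throughout: electronic energies in the gas phase, with barriers from the reactant at its lowest located minimum. This step's barrier reads 7.8 kcal/mol at B3LYP-D3(BJ)/def2-SVP and 9.4 kcal/mol at B3LYP-D3(BJ)/def2-TZVP, a move by +1.6 kcal/mol. The class's own record, 49 steps computed alike: a median move of +0.8 kcal/mol, eight of ten from +0.2 kcal/mol to +1.5 kcal/mol: this step lies over the upper end of that span. For a next step of this class computed alike: add the class's median to the barrier at B3LYP-D3(BJ)/def2-SVP and allow for 0.7 kcal/mol: so near the sum came to the barrier at B3LYP-D3(BJ)/def2-TZVP in eight of ten or more of these steps. This step's own sum, 8.6 kcal/mol, misses its barrier at B3LYP-D3(BJ)/def2-TZVP by 0.8 kcal/mol: more than the allowance.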